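Cyclobutyl member: `CO[C:6]1=[N:3][C@H:2](C2CCC2)[CH2:5]1>>CO[C:6](/[N:3]=[CH:2]/C1CCC1)=[CH2:5]`. 1,3-dioxolan-2-yl member: `CO[C:6]1=[N:3][C@H:2](C2OCCO2)[CH2:5]1>>CO[C:6](/[N:3]=[CH:2]/C1OCCO1)=[CH2:5]`. The pair shown is made of two reactions of a single class: from left to right as drawn, a four-electron ring opening of a 1-azetine each time.

Both reactions have one reacting framework of four atoms, C2, N3, C5 and C6, with a methoxy group on C6 on each side of the arrow. On the left-hand side these four atoms form a ring: C6 is doubly bonded to N3, N3 is singly bonded to C2, C2 to the methylene carbon C5, and C5 to C6. On the right-hand side stands an open chain of the four atoms, with C5 as a terminal methylene carbon, then C6, N3 and C2. The bond C5-C2 breaks, and the right-hand side has no ring among these atoms. C5-C6 rises to a double bond, N3-C2 rises to a double bond, and C6-N3 drops to a single bond. The group that is changed stands on C2, an atom whose bonds change, on both sides. In the cyclobutyl member it is a ring of four carbons joined to C2 through one ring carbon. In the 1,3-dioxolan-2-yl member it is a five-membered ring of three carbons and two oxygens, joined to C2 through the carbon between the two oxygens; these oxygens stand two bonds from C2.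

For both members the reaction energy is taken between the reactant and the product, each at its lowest located minimum, right-hand side less left-hand side; structures are not part of the comparison: reactants and products are those optimised at B3LYP-D3(BJ)/def2-SVP for both levels; reaction energies are ranked with their signs, the more negative being the lower, and not ranked at 1.0 kcal/mol or less apart; what is compared throughout is the electronic reaction energy in the gas phase. The cyclobutyl member's reaction energy at B3LYP-D3(BJ)/def2-SVP amounts to -0.5 kcal/mol, the 1,3-dioxolan-2-yl member's to 4.5 kcal/mol; the cyclobutyl member's reaction energy is the lower of the two, by 5.0 kcal/mol. At ωB97M-V/def2-TZVP the reaction energy of the cyclobutyl member is 4.7 kcal/mol and that of the 1,3-dioxolan-2-yl member 9.1 kcal/mol: a difference of 4.4 kcal/mol, and the cyclobutyl member lies lower. The difference, the 1,3-dioxolan-2-yl member's reaction energy less the cyclobutyl member's, is itself a reaction energy: that of a formal exchange, the 1,3-dioxolan-2-yl member's reaction run forwards and the cyclobutyl member's run backwards. Putting ωB97M-V/def2-TZVP in place of B3LYP-D3(BJ)/def2-SVP shifts the cyclobutyl member's reaction energy by +5.2 kcal/mol and the 1,3-dioxolan-2-yl member's by +4.6 kcal/mol; the difference reads +5.0 kcal/mol at B3LYP-D3(BJ)/def2-SVP and +4.4 kcal/mol at ωB97M-V/def2-TZVP and so changes by 0.6 kcal/mol. From 336 reactions of this class 399 pairs were formed and counted: one reaction energy shifts by 5.2 kcal/mol and a pair's difference by 0.8 kcal/mol (median sizes); in eight pairs out of ten the difference changes by 1.6 kcal/mol at most; for the 308 pairs that can be ranked at B3LYP-D3(BJ)/def2-SVP, the ranking at ωB97M-V/def2-TZVP is the same in 261, reversed in none and too close to call in 47; this pair is part of that count. For a pair of the class that was not counted, the difference at B3LYP-D3(BJ)/def2-SVP serves as the estimate at ωB97M-V/def2-TZVP, to within 1.6 kcal/mol eight times out of ten; in 261 of the 308 ranked pairs the lower member stays the same; the 0.8 kcal/mol of a difference compares with 5.2 kcal/mol for a reaction energy on its own: at least double; the accuracy of either level is not what these counts test. This pair's own difference changes by 0.6 kcal/mol between the two settings, within the rule's 1.6 kcal/mol; and the cyclobutyl member keeps the lower reaction energy from B3LYP-D3(BJ)/def2-SVP to ωB97M-V/def2-TZVP.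

How often such an estimate holds was counted on some computed cases of the class; for further cases it may hold less often.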